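Faced with `CC[c:1]1[n:5][n:7](CC)[c:4](=O)[o:3]1>>CC[C:1]#[N+:5][N-:7]CC.O=[C:4]=[O:3]`, the forecaster thought that the five-membered ring would fall apart into two molecules. As drawn, from left to right, this step is a loss of carbon dioxide from a 1,3,4-oxadiazol-2(3H)-one to a nitrile imine. What can be read off the drawing before anything is calculated? The ring holds C1, N5, N7, C4 and O3, with an ethyl group on C1, another on N7, and a carbonyl oxygen on C4. The two bonds that break are C1-O3 and N7-C4, and they tie C4 with its two oxygens to the chain C1-N5-N7. In the nitrile imine, C1 and N5 are joined by a triple bond, N5 bears a positive formal charge and N7 a negative one.

What could be said from this alone? The forecaster reasoned that carbon dioxide would be a very poor partner for the nitrile imine, so the forward step should be strongly uphill in electronic energy (a mistaken argument for that guess, since a poor partner would, if anything, make the step less uphill). The transition state should then resemble the products more than the ring, and it was expected to be late, with both breaking bonds well stretched. The forecaster argued that N7 would be the electron-rich nitrogen and C4 the electrophilic carbonyl carbon. It reasoned that N7-C4 would be the contact to form first in the reverse sense, and that it would break last here. C1-O3 was thought to be largely severed at the saddle point, since C1 would have to turn linear to build the triple bond to N5. The forecaster expected C1-O3 to be the longer of the two there, and it concluded with one distance for each bond and one figure for the barrier.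

Each of these claims needs its own test, and the test needs a saddle point to begin with. The calculation locates one with a single imaginary frequency of 201i cm-1, and the path has a single stage. What happens to the first bond on the way there? The ring starts with C1-O3 measuring 1.36 Å at the reactant end of the path, and the saddle point has C1-O3 measuring 2.52 Å at the transition state. The forecast of 2.10 Å for C1-O3 turned out 0.42 Å too short. The second bond needs the same two readings. The ring has N7-C4 measuring 1.37 Å at the reactant end of the path, and the saddle point has N7-C4 measuring 1.67 Å at the transition state. The forecast of 1.88 Å for N7-C4 turned out 0.21 Å too long.

Distances leave open how much bonding remains. For that question, by bond order is meant the Wiberg bond order in the IAO basis, by charge the IAO charge, at B3LYP-D3(BJ)/def2-SVP. The two breaking bonds show a C1-O3 bond order of 0.10 at the transition state and an N7-C4 bond order of 0.61. What of C1-N5, C4-O3 and N5-N7? The saddle point has a C1-N5 bond order of 2.28, a C4-O3 bond order of 1.60 and an N5-N7 bond order of 1.26. How far has each breaking bond come on its own scale? C1-O3 stands at 91% of its change in bond order, while N7-C4 stands at 49% of its change in bond order. The two breaking bonds have made 70% of their change in bond order on average, with a synchronicity of 0.70 at the transition state. Where on the path does the saddle point stand, then? The blind forecast that the transition state would be late holds: the saddle point is late. As for the sequence, along the path N7-C4 lags behind C1-O3. Which motion carries the crossing itself? Of the stretching of the two breaking bonds in the imaginary mode, C1-O3 makes up 77%. The oxygen at that bond can be checked as well: O3 starts from O3 with a charge of -0.31 e at the reactant end of the path and arrives at O3 with a charge of -0.53 e at the transition state.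

That leaves the question of cost, and a cost needs a convention. Here energies are given in electronic energy at B3LYP-D3(BJ)/def2-TZVP//B3LYP-D3(BJ)/def2-SVP in the gas phase and a barrier is counted from the reactant at its lowest located minimum, unless something else is named. Between the two sides of the step stands a reaction energy that comes to 43.0 kcal/mol in electronic energy between the separate, relaxed molecules of the two sides at B3LYP-D3(BJ)/def2-TZVP//B3LYP-D3(BJ)/def2-SVP in the gas phase. The climb to the saddle point is the last thing to ask about, and the calculation answers with a 51.1 kcal/mol barrier in electronic energy above the reactant at its lowest located minimum at B3LYP-D3(BJ)/def2-TZVP//B3LYP-D3(BJ)/def2-SVP in the gas phase. The blind forecast of 36.0 kcal/mol for the barrier in electronic energy above the reactant at its lowest located minimum at B3LYP-D3(BJ)/def2-TZVP//B3LYP-D3(BJ)/def2-SVP in the gas phase turned out 15.1 kcal/mol too low. On the same geometries the more reliable ωB97M-V/def2-TZVP gives this step a barrier of 59.3 kcal/mol. ωB97M-V/def2-TZVP also gives this step a reaction energy of +54.3 kcal/mol, though it may overshoot there.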